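The bonds to be made in `CC(=O)[N-:5]/[N+:2](C)=[N:1]/C(F)F.CC(=O)[C:9]#[CH:3]>>CC(=O)[N:5]1[N:2](C)[N:1](C(F)F)[C:9](C(C)=O)=[CH:3]1` are N1-C9 and N5-C3, and no bond has to be broken outright. The reactant `CC(=O)[N-:5]/[N+:2](C)=[N:1]/C(F)F` contains a chain of three nitrogens, N5, N2 and N1. N5 bears an acetyl group and the formal negative charge. N2, in the middle of the chain, bears a methyl group and the formal positive charge, and it is joined to N1 by a double bond. N1 bears the difluoromethyl group. The other reactant, `[CH:3]#[C:9]C(C)=O`, is a terminal alkyne: C3 carries the hydrogen, C9 carries an acetyl group, and the two are joined by a triple bond. The connectivity of the product says which end meets which: N1 goes to C9, the carbon with the acetyl group, and N5 goes to C3, the carbon with the hydrogen. In `CC(=O)[C:9]1=[CH:3][N:5](C(C)=O)[N:2](C)[N:1]1C(F)F` the atoms N5, N2, N1, C9 and C3 make up a ring of five atoms. Within that ring N1-N2 drops to a single bond and C9-C3 drops to a double bond. As electron bookkeeping, a lone pair of N5 becomes N5-C3, one pair of C9-C3 becomes N1-C9, and one pair of N1-N2 becomes a lone pair on N2. All three nitrogens are neutral as drawn in the product, each with three neighbours, and both acetyl groups stay where they were, one on N5 and one on C9. At the saddle point of this step the reacting atoms form a ring of five atoms. The question now is how high that saddle point stands.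

Energies are electronic, at B3LYP-D3(BJ)/def2-SVP; the barrier is counted from the complex of the two partners; each number in a solvent rests on single points at the gas-phase geometries and is set against the gas phase; 0.5 kcal/mol or less counts as about the same. The calculation finds a barrier of 12.5 kcal/mol in the gas phase. In the conductor-like model acetonitrile lowers the barrier by 1.5 kcal/mol and toluene lowers it by 0.8 kcal/mol. In SMD acetonitrile lowers the barrier by 1.9 kcal/mol and toluene lowers it by 1.1 kcal/mol. For each solvent the two continuum models, the conductor-like one and SMD, give barriers within 0.5 kcal/mol of each other. The charges are IAO charges. The labelled atoms are, as drawn, the nitrogens N5, N2 and N1 of the first reactant and the alkyne carbons C9 and C3 of the second; at them N1-C9 and N5-C3 form, N1-N2 drops to a single bond, C9-C3 drops to a double bond, and N5-N2 is drawn single on both sides of the arrow. The labelled atoms bear 0.26 e less charge, whatever its sign, at the transition state than at the reactant end of the path. Of every 100 steps computed alike whose labelled atoms bear over 0.10 e less charge, signs aside, at the transition state, acetonitrile in the conductor-like model lowers the barrier in 30, leaves it about the same in 35 and raises it in 35: this step is one of the 30 with the lower barrier; in SMD acetonitrile lowers this step's barrier.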